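In `C[C:8]#[CH:4].Fc1ccccc1[S:2][OH:5]>>C[C:8](=[CH2:4])[S@:2](c1ccccc1F)=[O:5]` the bonds to make are C4-H5 and C8-S2, and the bond to break is O5-H5. The step drawn here, read from left to right, is a syn addition of a sulfenic acid to an alkyne over five centres, giving the vinyl sulfoxide. The alkyne `[CH:4]#[C:8]C` is a chain of three carbons, with its triple bond between C4 and C8. C4 is the end carbon and carries a single hydrogen; C8 is the inner carbon and carries a methyl group. The sulfenic acid `[OH:5][S:2]c1ccccc1F` has S2 with two neighbours, a benzene ring and O5. O5 is bonded to S2 on one side and to H5 on the other. The ring carries a fluorine atom on the carbon next to the one bonded to S2. Both partners are neutral as drawn. In the product `[CH2:4]=[C:8](C)[S@@:2](=[O:5])c1ccccc1F`, C8 bears the methyl group, S2 and a double bond to C4. C4 is now a methylene end, with the former H5 beside the hydrogen it had in the alkyne. S2 bears the fluorinated ring, C8 and a double bond to O5, and the structure is drawn with one configuration at S2. Both barriers count from the separated molecules, at B3LYP-D3(BJ)/def2-SVP, with geometries and harmonic frequencies of that level, as ideal gases at 298.15 K and 1 atm each; in this class two molecules meet at the saddle point. A free energy of activation holds more than the electronic barrier: the changes in zero-point energy and thermal enthalpy, and the entropy change times minus the temperature. This step's barrier goes from 6.6 kcal/mol in electronic energy to 16.3 kcal/mol in free energy: by +9.7 kcal/mol. At the saddle point the two partners travel and tumble as one body; the free motion that is lost shows in the entropy term, +12.1 kcal/mol by itself. Over 338 counted steps of the class: a median correction of +10.7 kcal/mol, +9.4 kcal/mol to +12.2 kcal/mol for four in five; this step's correction lies inside that range. An estimate for a further step of the class: its electronic barrier and 10.7 kcal/mol on top, give or take 1.5 kcal/mol; at least four counted steps in five bear that out. 6.6 kcal/mol plus 10.7 kcal/mol makes 17.3 kcal/mol; computed: 16.3 kcal/mol; the gap, 1.0 kcal/mol, lies inside the margin.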